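Which bonds have to be made and broken in `CO[C:3]([O:1][CH2:9][C:7](CC#N)=[CH2:6])=[S:5]>>CO[C:3](=[O:1])[S:5][CH2:6][C:7](CC#N)=[CH2:9]`? S5-C6 has to form and O1-C9 has to break. The step drawn here, read from left to right, is a [3,3] rearrangement of an O-allylic thiono compound to the S-allylic thiolo compound, drawn as one step. What is the reactant, then? It is a thiono compound built on C3, with C3 double-bonded to S5 and single-bonded to O1 and to a methoxy group. O1 carries the allylic chain: C9 is a methylene carbon joined to C7, and C7 is double-bonded to the terminal methylene carbon C6. And what else sits on C7? You find a third substituent there, a methylene group that bears the cyano group. Where do the other bonds go? C3-O1 rises to a double bond and S5-C3 drops to a single bond. Along the chain, C7-C6 drops to a single bond and C9-C7 rises to a double bond. The product you get is the thiolo compound, in which S5 holds the chain through C6 and C9 stands as the terminal methylene carbon. Every structure stays as optimised in the gas phase; a solvent model changes the energy alone; the zero of every barrier is the reactant at its lowest located minimum; barriers are told in electronic energy, at B3LYP-D3(BJ)/def2-SVP. This step's barrier stands at 27.5 kcal/mol in the gas phase and at 25.7 kcal/mol in a conductor-like polarizable continuum model of acetonitrile: a change of -1.8 kcal/mol. Looking at all 367 counted steps of this class, a median shift of -1.6 kcal/mol is found, and a span of -2.5 kcal/mol to -0.5 kcal/mol for eight of ten; this step, itself counted, lies within that span. If a further step of this class is in question, its barrier in the gas phase less 1.6 kcal/mol stands for the one in the conductor-like model of acetonitrile, in most cases within 1.1 kcal/mol (so far does the span reach from its median); the margin is on the shift alone, not on how true the continuum model is; more than half of the median shift is margin here (1.1 kcal/mol of 1.6 kcal/mol): the direction carries to a further step, the size much less so. Carried out on this step, the rule gives 27.5 kcal/mol less 1.6 kcal/mol, that is 25.9 kcal/mol; the calculation in the conductor-like model of acetonitrile gives 25.7 kcal/mol; the gap, 0.2 kcal/mol, lies inside the margin; had nothing been taken off, 1.8 kcal/mol would lie between the two.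

How often such an estimate holds was counted on some computed cases of the class; for further cases it may hold less often.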